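`C/[C:8](=N/N)[O:3][CH:1]=[CH2:5]`

Student: If a paper quotes a barrier for this hydrazonoyl shift from oxygen to carbon, how far does the number depend on the level it was taken at?

Tutor: Begin with the ring of atoms in which the bonds change: C8, O3, C1 and C5, which at the saddle point form a ring of four atoms. Read the reactant `C/[C:8](=N/N)[O:3][CH:1]=[CH2:5]` along that chain. C8 carries a methyl group and the double bond to nitrogen, and it is joined through O3 to the vinyl group, whose inner carbon is C1 and whose methylene end is C5. In the product `C/[C:8](=N/N)[CH2:5][CH:1]=[O:3]` the same C8 is bonded to C5, and O3 belongs to an aldehyde group on C1. Four changes are therefore needed. C8-C5 forms. C8-O3 breaks. C1-O3 rises to a double bond. C1-C5 drops to a single bond. The whole step is `C/[C:8](=N/N)[O:3][CH:1]=[CH2:5]>>C/[C:8](=N/N)[CH2:5][CH:1]=[O:3]`.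

The saddle point and the minima on both sides of it were optimised at B3LYP-D3(BJ)/def2-SVP in the gas phase. Every other level named below is a single point on those same structures. Before any energy comes in, one convention: unless something else is named, an energy here is an electronic energy at B3LYP-D3(BJ)/def2-SVP in the gas phase, and a barrier is counted from the minimum at the reactant end of the path.

Now the open questions. What does going from the geometry's own level to each of the two triple-zeta levels do to the barrier? How high does the barrier stand at every level? What does each level say about the energy between the two minima?

Take the shifts to begin with. For one of these levels, in electronic energy in the gas phase, the change from B3LYP-D3(BJ)/def2-SVP to M06-2X/def2-TZVP//B3LYP-D3(BJ)/def2-SVP raises the barrier, counted from the minimum at the reactant end of the path, by 6.6 kcal/mol. For the other, in electronic energy in the gas phase, the change from B3LYP-D3(BJ)/def2-SVP to ωB97M-V/def2-TZVP//B3LYP-D3(BJ)/def2-SVP raises the barrier, counted from the minimum at the reactant end of the path, by 3.6 kcal/mol.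

Then the barriers themselves, level by level: keeping the structures of the saddle point and of the minima on both sides as B3LYP-D3(BJ)/def2-SVP gave them, the barrier in electronic energy above the minimum at the reactant end of the path in the gas phase is 54.9 kcal/mol at B3LYP-D3(BJ)/def2-SVP, 55.9 kcal/mol at B3LYP/def2-SVP, 61.5 kcal/mol at M06-2X/def2-TZVP and 58.5 kcal/mol at ωB97M-V/def2-TZVP.

The reaction energies answer a separate question, namely where the aldehyde lies relative to the vinyl ether. The geometry's own level yields a reaction energy of -13.2 kcal/mol in electronic energy between the minima at the two ends of the path at B3LYP-D3(BJ)/def2-SVP in the gas phase. With the dispersion term left out, the result is a reaction energy of -12.7 kcal/mol in electronic energy between the minima at the two ends of the path at B3LYP/def2-SVP//B3LYP-D3(BJ)/def2-SVP in the gas phase. Next in the order of levels comes a reaction energy of -10.1 kcal/mol in electronic energy between the minima at the two ends of the path at M06-2X/def2-TZVP//B3LYP-D3(BJ)/def2-SVP in the gas phase. The remaining level completes the set with a reaction energy of -12.2 kcal/mol in electronic energy between the minima at the two ends of the path at ωB97M-V/def2-TZVP//B3LYP-D3(BJ)/def2-SVP in the gas phase.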